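In `N#CC[C:5]#[N+:2][S-:4].CC[C:1](C1CC1)=[O:6]>>CC[C@@:1]1(C2CC2)[C:5](CC#N)=[N:2][S:4][O:6]1`, two bonds have to be made, C5-C1 and S4-O6, and none has to be broken outright. The step drawn here, read from left to right, is a 1,3-dipolar cycloaddition of a nitrile sulfide to a carbonyl group. This way round is one of two ways in which these two partners could add; calculation alone does not settle which way such partners take in an experiment. One reactant is the nitrile sulfide: C5 carries a cyanomethyl group and is joined by a triple bond to N2, which bears the positive formal charge, while S4, bonded to N2, bears the negative one. The other reactant is a ketone, in which C1 carries an ethyl group and a cyclopropyl group and is joined by a double bond to O6. Each new bond links one end of the dipole to one end of the carbonyl group, carbon to carbon and sulfur to oxygen. The C1-O6 bond drops to a single bond. The product has a new five-membered ring of C1, C5, N2, S4 and O6, and it carries no formal charges. C1 is now a stereocentre bearing the ethyl group, the cyclopropyl group, O6 and C5, and C5 bears the cyanomethyl group and a double bond to N2. Both barriers are electronic energies in the gas phase, counted from the separated molecules, on geometries from B3LYP-D3(BJ)/def2-SVP. 22.1 kcal/mol at M06-2X/def2-TZVP, 19.2 kcal/mol at ωB97M-V/def2-TZVP: this step's barrier moves by -2.9 kcal/mol between the two. The moves of 52 steps computed alike in its class have the median -1.9 kcal/mol; eight of ten are found in the span from -2.4 kcal/mol to -1.4 kcal/mol: this step lies under the lower end of that span. The barrier at ωB97M-V/def2-TZVP of a next step computed alike is estimated by its barrier at M06-2X/def2-TZVP with the class's median added, give or take 0.5 kcal/mol: no fewer than eight of ten counted steps lay within the allowance. Left as they are, this step's two barriers are 2.9 kcal/mol apart; the sum comes to 20.2 kcal/mol with the median, 1.0 kcal/mol away: outside the allowance. None of the 52 steps counted is this step.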